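The forecaster could see the structures, the bonds that change, the level, the medium and what was asked. The numbers of the calculation stay hidden from it. As drawn, from left to right, this step is a [2+2] cycloaddition of two ketenes to a 4-alkylidene beta-lactone (the diketene type). Partner A is `CCC=[C:1]=[O:9]`, which bears C1 and O9, and partner B is `C[C:3](F)=[C:7]=O`, which bears C3 and C7.

Let us read the drawing together. In partner B, C3 carries the methyl group and the fluorine and is double-bonded to C7. In partner A, C1 is double-bonded to O9 and also to the carbon that carries the ethyl group. Two bonds form, C3-C1 and C7-O9. C3-C7 drops to a single bond, and C1-O9 drops to a single bond. The product as drawn has a four-membered ring. Outside that ring, C1 keeps its double bond to the carbon with the ethyl group, and C7 keeps its carbonyl oxygen, while C3 holds on to both the methyl group and the fluorine.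

The forecaster reasoned that the fluorine should make partner B the acceptor and partner A the nucleophile, but this is probably the wrong way round: in the usual picture, the nucleophilic C3 of partner B attacks the electrophilic C1 of partner A. It expected the carbon-carbon bond C3-C1 to form to a large extent, and it expected the closure of C7-O9 to trail, with that bond still long. The forecaster argued that a favourable polarization should ease the barrier, while the loss of translational entropy should add to its cost. The forecaster concluded that the contrast between C3-C1 and C7-O9 should place the transition state at an intermediate stage, central on the path.

Now we turn to the calculation, and first we fix our terms: by bond order is meant the Wiberg bond order in the IAO basis, by charge the IAO charge, at B3LYP-D3(BJ)/def2-SVP. The optimised saddle point carries a single imaginary frequency of 450i cm-1. Let us take the carbon-carbon contact, where the structure has a C3-C1 distance of 1.99 Å at the transition state. The forecast of 2.05 Å for C3-C1 came out 0.06 Å too long, which counts as a hit. For the carbon-oxygen contact we read a C7-O9 distance of 2.28 Å. The forecast of 2.50 Å for C7-O9 came out 0.22 Å too long. The path ends with a C3-C1 distance of 1.52 Å at the product end of the path and a C7-O9 distance of 1.39 Å.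

How far have the bonds come at the saddle point? There we find a bond order of 0.38 for C3-C1 at the transition state and a bond order of 0.16 for C7-O9. Alongside stand a bond order of 1.27 for C3-C7 and a bond order of 1.58 for C1-O9. As for progress, C3-C1 has covered 40% of the way to its product bond order, and C7-O9 has covered 16% of the way to its product bond order. The two forming bonds have made 28% of their change in bond order on average. The blind forecast that the transition state would be central does not hold: the saddle point is early.

That leaves the energies, so we write the convention on the board: energies are given in free energy (harmonic, 1 M) at ωB97X-D/def2-SVP//B3LYP-D3(BJ)/def2-SVP in the gas phase, unless something else is named, and a barrier is counted from the separated molecules. For the whole step we have a reaction energy in free energy (harmonic, 1 M) between the separate, relaxed molecules of the two sides at ωB97X-D/def2-SVP//B3LYP-D3(BJ)/def2-SVP in the gas phase that comes to -31.2 kcal/mol. Now the climb itself: with the saddle point and the minima on both sides kept as optimised at B3LYP-D3(BJ)/def2-SVP, the barrier in free energy (harmonic, 1 M) above the separated molecules in the gas phase comes to 26.3 kcal/mol at B3LYP-D3(BJ)/def2-SVP, 29.7 kcal/mol at B3LYP-D3(BJ)/def2-TZVP, 30.8 kcal/mol at M06-2X/def2-TZVP, 31.9 kcal/mol at ωB97X-D/def2-TZVP and 29.1 kcal/mol at ωB97X-D/def2-SVP. The blind forecast of 22.0 kcal/mol for the barrier in free energy (harmonic, 1 M) above the separated molecules at ωB97X-D/def2-SVP//B3LYP-D3(BJ)/def2-SVP in the gas phase came out 7.1 kcal/mol too low.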